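Let us start with what is on the board: `C[Si](C)(C)[C:1]1=[CH:9][C@H:7](C)[C:8](=[O:5])[CH2:4]1>>C[Si](C)(C)[C:1](/[CH:9]=[CH:7]/C)=[CH2:4].[C-:8]#[O+:5]`. The ring holds five carbon atoms: C1, C9, C7, C8 and C4. C1 carries the trimethylsilyl group and a double bond to C9. C7 carries a methyl group and one hydrogen, and it sits next to the carbonyl carbon C8. On the other side of C8 stands the methylene carbon C4. O5 is the carbonyl oxygen.

As drawn, from left to right, this step is a cheletropic loss of carbon monoxide from a cyclic ketone to a diene.

Reading the two sides against each other, we see that C7-C8 and C4-C8 break. C7-C9 rises to a double bond, C1-C4 rises to a double bond, and C9-C1 drops to a single bond. C8 and O5 leave as carbon monoxide, and C4, C1, C9 and C7 remain as the diene.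

What would we expect from the structures alone? The forecaster reasoned that the barrier would be governed by breaking both carbon-carbon single bonds at once. It expected the new triple bond between carbon and oxygen and the second carbon-carbon pi bond to be only partly formed at the saddle point. It judged that the silyl and methyl groups would leave that character essentially unchanged. For the whole step, the forecaster reasoned that two single bonds would be given up for one new pi bond and a stronger carbon-oxygen bond. It expected that exchange to be uphill in electronic energy. A substituted conjugated diene should win back only part of that.

We fix our terms: the level is ωB97M-V/def2-TZVP//B3LYP-D3(BJ)/def2-SVP in the gas phase and the energies are given in electronic energy, unless something else is named; a barrier is counted from the reactant at its lowest located minimum. For the saddle point of this step, the calculation gives a barrier of 54.5 kcal/mol in electronic energy above the reactant at its lowest located minimum at ωB97M-V/def2-TZVP//B3LYP-D3(BJ)/def2-SVP in the gas phase. The blind forecast of 48.0 kcal/mol for the barrier in electronic energy above the reactant at its lowest located minimum at ωB97M-V/def2-TZVP//B3LYP-D3(BJ)/def2-SVP in the gas phase lies 6.5 kcal/mol under the calculated value.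

Now we walk from one kind of energy to the next. With zero-point energy we reach a barrier of 52.0 kcal/mol in electronic energy with zero-point energy above the reactant at its lowest located minimum at ωB97M-V/def2-TZVP//B3LYP-D3(BJ)/def2-SVP in the gas phase. Enthalpy brings us to a barrier of 52.4 kcal/mol in enthalpy above the reactant at its lowest located minimum at ωB97M-V/def2-TZVP//B3LYP-D3(BJ)/def2-SVP in the gas phase. Free energy comes next as a barrier of 51.5 kcal/mol in free energy (harmonic, 1 atm) above the reactant at its lowest located minimum at ωB97M-V/def2-TZVP//B3LYP-D3(BJ)/def2-SVP in the gas phase.

We still have the soft vibrations to treat. The treatment of low modes after Grimme gives each vibration an entropy between that of a harmonic oscillator and that of a free rotor, closer to the rotor the softer the vibration, and it leaves zero-point energy and enthalpy harmonic. That treatment gives a barrier of 51.5 kcal/mol in free energy (low modes after Grimme, 1 atm) above the reactant at its lowest located minimum at ωB97M-V/def2-TZVP//B3LYP-D3(BJ)/def2-SVP in the gas phase. Then comes the standard state, where we write a barrier of 51.5 kcal/mol in free energy (harmonic, 1 M) above the reactant at its lowest located minimum at ωB97M-V/def2-TZVP//B3LYP-D3(BJ)/def2-SVP in the gas phase. The same standard state with the low modes after Grimme gives a barrier of 51.5 kcal/mol in free energy (low modes after Grimme, 1 M) above the reactant at its lowest located minimum at ωB97M-V/def2-TZVP//B3LYP-D3(BJ)/def2-SVP in the gas phase.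

Where does the count begin? From the minimum at the reactant end of the path, the calculation has a barrier of 54.5 kcal/mol in electronic energy above the minimum at the reactant end of the path at ωB97M-V/def2-TZVP//B3LYP-D3(BJ)/def2-SVP in the gas phase.

Now to where the step leads. We first write a reaction energy of 27.9 kcal/mol in electronic energy between the minima at the two ends of the path at B3LYP-D3(BJ)/def2-SVP in the gas phase. The path shows a reaction energy of 25.0 kcal/mol in electronic energy between the minima at the two ends of the path at ωB97M-V/def2-TZVP//B3LYP-D3(BJ)/def2-SVP in the gas phase. We also record a reaction energy of 25.3 kcal/mol in electronic energy between the separate, relaxed molecules of the two sides at ωB97M-V/def2-TZVP//B3LYP-D3(BJ)/def2-SVP in the gas phase. The blind forecast of 12.0 kcal/mol for the reaction energy in electronic energy between the separate, relaxed molecules of the two sides at ωB97M-V/def2-TZVP//B3LYP-D3(BJ)/def2-SVP in the gas phase lies 13.3 kcal/mol under the calculated value.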